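Which bonds change in the step `c1ccc(Cc2cc[n:3][c:9]([N:2]=[N+:7]=[N-:1])c2)cc1>>c1ccc(Cc2cc[n:3]3[n:1][n:7][n:2][c:9]3c2)cc1`, and where does that step stand in its class?

The azide group, a chain of N2, N7 and N1, sits on the ring carbon C9 through N2, and C9 stands next to the ring nitrogen N3. As drawn, from left to right, this step is an azide-tetrazole ring closure.

The reactant is a pyridine with two substituents. Besides the azide group it has a benzyl group, whose methylene carbon links a phenyl ring to the ring carbon opposite N3, with one ring carbon between that position and C9. N3 has no substituent and has two ring bonds, one to C9 and one to a ring carbon bearing hydrogen. In the azide chain, N7 has a formal positive charge, the terminal N1 has a formal negative charge, and N2 is neutral.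

The product has the same atoms and is drawn with no formal charges. It is a bicycle in which a five-membered ring of four nitrogens and one carbon shares an edge with the six-membered ring. The one new bond is N3-N1, between the ring nitrogen and the end of the azide chain, and as drawn no bond breaks. N3 now has three bonds within the ring system, and the edge shared by the two rings is N3-C9. C9-N2, a single bond in the reactant, gains double-bond character in the product.

Each reaction energy is taken between the reactant and the product, each at its lowest located minimum; all energies are electronic energies in the gas phase; the two levels differ in how the energy is computed, not in the structures: the geometries are those of B3LYP-D3(BJ)/def2-SVP. This step's reaction energy is 0.7 kcal/mol at B3LYP-D3(BJ)/def2-SVP and -5.0 kcal/mol at ωB97M-V/def2-TZVP; the shift is -5.7 kcal/mol; so the reaction energy changes sign with the level. For this class (401 counted steps), shifts run from -6.2 kcal/mol to -5.1 kcal/mol in eight cases of ten, with a median of -5.7 kcal/mol; among those counted, this step lies inside that span. Given a further step of the class, take 5.7 kcal/mol off the value at B3LYP-D3(BJ)/def2-SVP, and the result estimates that step's reaction energy at ωB97M-V/def2-TZVP, give or take 0.6 kcal/mol, as far as that span reaches from the median; the margin is on the shift between the two levels alone, not on how accurate either level is. Worked on this step, 0.7 kcal/mol less 5.7 kcal/mol makes -5.0 kcal/mol: the value at ωB97M-V/def2-TZVP, to the tenth.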